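Take the drawing as it stands: `Fc1cccc([C:2]#[CH:1])c1.C[B:6](Cl)[Cl:5]>>C[B:6](Cl)/[C:2](c1cccc(F)c1)=[CH:1]\[Cl:5]`. Partner A is `[CH:1]#[C:2]c1cccc(F)c1`, which bears C1 and C2, and partner B is `C[B:6](Cl)[Cl:5]`, which bears Cl5 and B6. The two reacting carbons are joined by a triple bond in the drawn partner A. C1 carries a hydrogen, and C2 carries the ring with its fluorine. On the other side, B6 carries a methyl group and a second chlorine next to Cl5, and that second chlorine stays on boron in the drawn product.

As drawn, from left to right, this step is a haloboration of an alkyne, boron and the halogen adding to one side over four centres. Two bonds form, C2-B6 and C1-Cl5, and B6-Cl5 breaks. Cl5 leaves B6 and ends on C1, while B6 ends on C2. What has to be known? How long are these three bonds at the saddle point? Does the passage of Cl5 from boron to carbon split into separate events? Which partner gives up electrons?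

The optimised saddle point has C2-B6 at 1.74 Å and C1-Cl5 at 2.42 Å and B6-Cl5 at 1.96 Å at the transition state. A length needs a yardstick. Beside those values stand B6-Cl5 at 1.77 Å at the reactant end of the path, and C2-B6 at 1.57 Å at the product end of the path with C1-Cl5 at 1.75 Å.

For a sharper measure of progress, one definition is needed: by bond order is meant the Wiberg bond order in the IAO basis, by charge the IAO charge, at B3LYP-D3(BJ)/def2-SVP. How far has each bond come? C2-B6 stands at 63% of its change in bond order at the transition state, C1-Cl5 stands at 24% of its change in bond order and B6-Cl5 stands at 36% of its change in bond order. At the transition state, C2-B6 is further along than C1-Cl5, and at the transition state, C2-B6 is further along than B6-Cl5. And the chlorine? Along the path C1-Cl5 and B6-Cl5 change together. Does anything interrupt the path, and where does the saddle point lie on it? The path runs in one stage, and this is a central transition state.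

Now the electrons. Partner A has given up 0.27 e of charge at the transition state, and partner B has taken up 0.27 e of charge at the transition state. At the atom that receives the chlorine, the calculation has -0.21 e on C1 at the reactant end of the path and 0.00 e on C1 at the transition state.

Energies come next, and their terms need fixing: the setting, unless another is named: electronic energy with zero-point energy, ωB97M-V/def2-TZVP//B3LYP-D3(BJ)/def2-SVP, the gas phase, with a barrier measured from the separated molecules. What does it cost to bend each partner into shape? The electronic distortion energy of partner A at B3LYP-D3(BJ)/def2-SVP in the gas phase, 16.3 kcal/mol, is smaller than that of partner B, 28.0 kcal/mol. Set against that cost, the calculation has an electronic interaction energy of -27.1 kcal/mol between the two distorted partners at the transition state at B3LYP-D3(BJ)/def2-SVP in the gas phase.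

How high is the pass itself? The calculation gives a 21.4 kcal/mol barrier above the separated molecules, in electronic energy with zero-point energy at ωB97M-V/def2-TZVP//B3LYP-D3(BJ)/def2-SVP in the gas phase. And where does the step end? Its balance comes out as a -10.1 kcal/mol reaction energy between the separate, relaxed molecules of the two sides, in electronic energy with zero-point energy at ωB97M-V/def2-TZVP//B3LYP-D3(BJ)/def2-SVP in the gas phase.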